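We have one bond to make and one to break in `C[N@+:5](Cc1ccccc1)([CH2:3][C:6]#[CH:2])[O-:8]>>C[N:5](Cc1ccccc1)[O:8][CH:2]=[C:6]=[CH2:3]`: C2-O8 forms and C3-N5 breaks. Let us read the left side of the board slowly. N5 carries a formal positive charge and bears four different groups: a methyl group, a benzyl group, O8 with its formal negative charge, and the methylene carbon C3. The drawing gives N5 a defined configuration there. From C3 the chain runs on to C6, and C6 is joined by a triple bond to the terminal carbon C2.

Now the right side. N5 is neutral and bears three groups: the methyl group, the benzyl group and O8. O8 now holds C2. C2-C6 is drawn as a double bond, and so is C6-C3, so the three carbons form an allene unit with C3 as its methylene end. Notice what this asks of the chain. The carbon that N5 gives up is C3, while the carbon that O8 takes up is C2, at the opposite end of the three-carbon chain. The benzyl and methyl groups stand on N5 on both sides of the arrow, and we can leave them aside.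

As drawn, from left to right, this step is a [2,3] shift of propargylamine N-oxides to O-allenyl hydroxylamines.

Our terms go on the board now: the level is B3LYP-D3(BJ)/def2-SVP in the gas phase and the energies are given in electronic energy, unless something else is named; a barrier is counted from the minimum at the reactant end of the path. Also, by bond order is meant the Wiberg bond order in the IAO basis, by charge the IAO charge.

We put our marker on C2-O8 and C3-N5: at 26% of the stretch of the path in which the bonds change the electronic energy at B3LYP-D3(BJ)/def2-SVP in the gas phase is 11.8 kcal/mol above the minimum at the reactant end of the path, with C2-O8 at 2.61 Å (bond order 0.08), C3-N5 at 1.81 Å (0.63).

How high is the top of the climb? The calculation gives a barrier above the minimum at the reactant end of the path, in electronic energy at B3LYP-D3(BJ)/def2-SVP in the gas phase that comes to 13.4 kcal/mol. Next to that number we write a barrier above the minimum at the reactant end of the path, in electronic energy at ωB97M-V/def2-TZVP//B3LYP-D3(BJ)/def2-SVP in the gas phase that comes to 22.5 kcal/mol.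

Where does the transition state lie? The transition state comes at 45% of the stretch of the path in which the bonds change.

And how far have the bond changes come there? Judged by how far the bond changes have come at the transition state, 36% on average (under 40% early, over 60% late), the transition state is early; the per cent of the stretch says where it lies on the way, which is another measure.

For the path as a whole, the path runs in two stages through a single transition state, with no minimum between them.

We move the marker to the other side of the transition state and look again at C2-O8 and C3-N5: at 99% of the stretch of the path in which the bonds change the electronic energy at B3LYP-D3(BJ)/def2-SVP in the gas phase is 5.9 kcal/mol below the minimum at the reactant end of the path, with C2-O8 at 1.42 Å (bond order 0.96), C3-N5 at 2.66 Å (0.03).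

At 99% of that stretch the path is not yet at its end: the energy there lies 15.5 kcal/mol above the minimum at the product end of the path. The calculation finds a -21.4 kcal/mol reaction energy between the minima at the two ends of the path, in electronic energy at B3LYP-D3(BJ)/def2-SVP in the gas phase. B3LYP-D3(BJ)/def2-SVP puts this step's reaction energy too low: on the same geometries ωB97M-V/def2-TZVP gives -15.3 kcal/mol.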